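The drawn structures: `O=C1C[S@@+]([O-])[C@H]2[C@H]([OH:6])[C@H](O)[C@H](O)CN12.CN(C)c1cc[n+:9]([C:5](C)=O)cc1.CC(C)C(=O)[O-:8]>>C[C:5](=O)[O:6][C@@H]1[C@H](O)[C@H](O)CN2C(=O)C[S@@+]([O-])[C@@H]12.CC(C)C(=O)[OH:8].CN(C)c1cc[n:9]cc1`.

In kind, the step is an acyl transfer from an acyl pyridinium ion to an alcohol, with a carboxylate taking the proton.

Reading the left side: the substrate is a fused bicycle, a five-membered ring holding the sulfur and the lactam carbonyl, joined through nitrogen to a six-membered ring with three hydroxyl groups. The reacting hydroxyl is O6 with its proton H6. The acetyl dimethylaminopyridinium carries the acetyl carbon C5 on the ring nitrogen N9, which bears the formal plus charge. The isobutyrate brings the negative oxygen O8. Across the arrow, O6-C5 forms and C5-N9 breaks, while O6-H6 breaks and H6-O8 forms. The products carry the acetyl group on O6, next to isobutyric acid and neutral dimethylaminopyridine.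

The forecaster was shown the structures, the bonds that change, the method and the questions, and no number. The forecaster reasoned that the acyl pyridinium should be a very strong electrophile, though the dimethylamino group should temper it by donating into the ring. The forecaster expected the reactants to lie as a tight ion pair in the gas phase, with the carboxylate holding the hydroxyl proton. It thought the step should be charge-annihilating and strongly assisted, and it judged that the well-bound ion pair should still cost something in the climb. The forecaster argued that a free alkoxide would be a poor partner for a carboxylate in the gas phase, so the proton should stay coupled to carbon-oxygen bond formation. The forecaster expected O6-C5 to be partly made at the saddle point and longer than in a tetrahedral adduct. It expected O6-H6 to be clearly stretched there, with the proton well toward O8.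

A neural network potential named OrbMol v2 supplied structures and energies. The potential imitates ωB97M-V/def2-TZVPD. The electronic energies were corrected by a small network taught on similar steps at the potential's target DFT level.

Gas-phase electronic energy is meant, counted from the minimum at the start of the path; in that minimum the molecules form a single complex.

For the step as a whole, the calculation returns a -9.0 kcal/mol reaction energy, between the path's two minima, with the products still together as one complex. The transition state sits at a barrier that comes to 7.6 kcal/mol. The blind guess of 10.0 kcal/mol for the barrier lies 2.4 kcal/mol over the calculated value. A single arrangement and conformer of the partners was followed, and a lower one is not ruled out.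

Now the geometry, bond by bond. GFN2-xTB provided the bond orders, of Wiberg's kind.

The new carbon-oxygen bond carries an O6-C5 bond order of 0.30 in the transition structure. The optimised structures have an O6-C5 separation of 1.37 Å at the path's end beside O6-C5 measuring 2.03 Å at the saddle. The forecast of 1.75 Å for O6-C5 is 0.28 Å shorter than the calculated value.

Then the bond to the pyridine nitrogen. Here the structures show C5-N9 measuring 1.46 Å at the reactant end of the path beside C5-N9 measuring 1.52 Å at the saddle point. Alongside stands a C5-N9 bond order of 0.84.

On the carboxylate side, the proton's new bond has H6-O8 measuring 0.98 Å at the end of the path beside H6-O8 measuring 1.04 Å at the saddle point. Its computed strength is an H6-O8 bond order of 0.68.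

Then the hydroxyl bond of the substrate. It carries an O6-H6 bond order of 0.15. The geometry has an O6-H6 length of 1.01 Å in the path's first minimum beside O6-H6 of length 1.49 Å at the transition state. The forecast of 1.20 Å for O6-H6 is 0.29 Å shorter than the calculated value. Electronic energies hold no zero-point energy, and a hydrogen moves in this step. The path ends with the pyridine off the carbon, and a shallow adduct in between cannot be ruled out at the reference level.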